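`CO[C:8](=[O:4])[CH-:6][N+:2]#[C:9]C(C)C>>CO[c:8]1[o:4][c:9](C(C)C)[n:2][cH:6]1`

`CO[C:8](=[O:4])[CH-:6][N+:2]#[C:9]c1ccc(F)cc1>>CO[c:8]1[o:4][c:9](-c2ccc(F)cc2)[n:2][cH:6]1`

The pair shown is made of two reactions of a single class: each time, from left to right as drawn, a ring closure of a C-acyl nitrile ylide to an oxazole.

One group is swapped between the two structures: the isopropyl member carries an isopropyl group where the 4-fluorophenyl member carries a 4-fluorophenyl group. The left-hand side of each is an open-chain nitrile ylide. C6 bears one hydrogen and the formal negative charge, N2 bears the formal positive charge, and N2 is triple-bonded to C9. C6 is also bonded to C8, the carbonyl carbon of a methyl ester, with O4 as the carbonyl oxygen. The right-hand side of each is a neutral oxazole, a single five-membered ring. Its ring atoms, in sequence, are O4, C9, N2, C6 and C8.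

The changes are the same in both members. The new bond is C9-O4, which closes the ring. C8-O4 drops to a single bond, C9-N2 drops to a double bond, and C6-C8 rises to a double bond. Both formal charges are gone, and no bond is lost between two atoms. The swapped group is bonded directly to C9 on both sides, so it sits on an atom whose bonds change. It is attached through the central carbon of the isopropyl group or through a ring carbon of the 4-fluorophenyl group. The fluorine stands further off, on the ring carbon para to that attachment.

Lower means more negative or less positive, and a lower member is named only where the two differ by more than 1.0 kcal/mol; a reaction energy is, for both members, the difference between the reactant and the product, each at its lowest located minimum, left-hand side subtracted from right-hand side; neither the level nor the medium changes: each number is a reaction energy at B3LYP-D3(BJ)/def2-SVP in the gas phase; neither kind of energy has structures of its own: structures and harmonic frequencies are those of B3LYP-D3(BJ)/def2-SVP; the zero-point-corrected energy of a molecule is its electronic energy together with what its harmonic vibrations hold at absolute zero.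

The isopropyl member has a reaction energy of -21.7 kcal/mol in electronic energy, the 4-fluorophenyl member one of -24.0 kcal/mol: the 4-fluorophenyl member is lower in reaction energy by 2.3 kcal/mol.

For the reaction energy in the zero-point-corrected energy the calculation returns -19.7 kcal/mol for the isopropyl member and -21.9 kcal/mol for the 4-fluorophenyl member; the 4-fluorophenyl member's reaction energy is the lower of the two, by 2.2 kcal/mol.

Run the 4-fluorophenyl member's reaction forwards and the isopropyl member's backwards, on paper: the energy of that exchange is the 4-fluorophenyl member's reaction energy less the isopropyl member's.

On going from electronic energy to the zero-point-corrected energy the reaction energy of the isopropyl member shifts by +2.0 kcal/mol, the one of the 4-fluorophenyl member by +2.1 kcal/mol; with its sign, the difference is -2.3 kcal/mol before and -2.2 kcal/mol after the change, 0.1 kcal/mol apart.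

From 41 reactions of this class 40 pairs were formed and counted: the median sizes are 2.4 kcal/mol for the shift of a reaction energy and 0.1 kcal/mol for the change of a difference; in eight pairs out of ten the change stays at 0.2 kcal/mol or less; a lower member is named in electronic energy in 29 pairs; in the zero-point-corrected energy that member stays lower in 29, gives way in none, and the call is too close in none; this pair was itself counted for the class.

Given a further pair from this class, take the difference in the zero-point-corrected energy to be its value in electronic energy: within 0.2 kcal/mol of that value eight times out of ten; the lower member stays the lower in 29 of 29 pairs that can be ranked; one reaction energy alone shifts by 2.4 kcal/mol in the median, at least double the 0.1 kcal/mol of a difference; agreement between the two settings is counted; the accuracy of the harmonic treatment is a separate matter.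

In this pair the difference changes by 0.1 kcal/mol, within the rule's 0.2 kcal/mol; the ranking is the same both times: the 4-fluorophenyl member lies lower in electronic energy and in the zero-point-corrected energy.

How often such an estimate holds was counted on some computed cases of the class; for further cases it may hold less often.

On the same geometries the more reliable ωB97M-V/def2-TZVP gives electronic reaction energies of -29.4 kcal/mol for the isopropyl member and -30.7 kcal/mol for the 4-fluorophenyl member.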